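`C/[C:6]([C:7](=O)[CH3:9])=[C:4](/C)N`

Question: what does replacing the methyl group on C4 by a hydroxy group do to the barrier of this shift of a methyl group from an acyl carbon to an alkene carbon?

The structures as drawn give the frame. In the methyl member the reaction is `C/[C:6]([C:7](=O)[CH3:9])=[C:4](/C)N>>C[C:6](=[C:7]=O)[C:4](C)(N)[CH3:9]`, in the hydroxy member `C/[C:6]([C:7](=O)[CH3:9])=[C:4](\N)O>>C[C:6](=[C:7]=O)[C:4](N)(O)[CH3:9]`. In both reactants C7 is a carbonyl carbon that bears the methyl carbon C9 and is bonded to C6. C6 carries a methyl group of its own and is drawn with a double bond to C4. C4 carries an amino group in both members, and beside it either a methyl group or a hydroxy group. Between reactant and product C9-C4 forms and C9-C7 breaks, C7-C6 rises to a double bond and C6-C4 drops to a single bond. The four reacting atoms C9, C7, C6 and C4 make up a ring of four at the transition state. The group that varies sits directly on C4, an atom that receives a new bond.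

The forecaster reasoned that C4 would take on positive character at the transition state. It reasoned that two lone-pair substituents on C4 should support such a centre better than one lone-pair substituent and a methyl group. The forecaster thought that the product carbon with three carbon substituents and an amino group would be the less comfortable one, and that this would be felt at the transition state too. Against this, it reasoned that the hydroxy reactant should itself be the better stabilised one, so that the advantage would be kept moderate.

For the energies, the level is B3LYP-D3/TZVP in the gas phase and the energies are given in electronic energy, unless something else is named; a barrier is counted from the reactant as the data set optimised it on its own. The energies are the RGD1 data set's own, at B3LYP-D3/TZVP; the set assigned each saddle point to its reaction with a trained classifier and reports no path followed from any of them at a DFT level; bond orders and charges are ours, at B3LYP-D3(BJ)/def2-SVP on the data set's geometries. On the two barriers: the blind forecast that the hydroxy member would have the lower barrier does not hold: the barrier in electronic energy at B3LYP-D3/TZVP in the gas phase (above the reactant as the data set optimised it on its own) for the methyl member, 69.8 kcal/mol, is lower than that for the hydroxy member, 79.4 kcal/mol. From one member to the other, the calculation gives that the barrier in electronic energy at B3LYP-D3/TZVP in the gas phase (above the reactant as the data set optimised it on its own) of the hydroxy member lies 9.6 kcal/mol above that of the methyl member. On the size of the gap: the blind forecast of 3.0 kcal/mol for the gap by which the hydroxy member would lie below the other, both barriers taken in electronic energy at B3LYP-D3/TZVP in the gas phase (above the reactant as the data set optimised it on its own), came out 12.6 kcal/mol too large.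

Now the two transition states, side by side. Here by bond order is meant the Wiberg bond order in the IAO basis, at B3LYP-D3(BJ)/def2-SVP on the data set's geometries. The varied group stands on C4. The bond to ask about next is C9-C4, the one that forms at that atom, and with it how evenly the two bonds change: the two members are about the same in the mean share of their change in bond order that the two forming and breaking bonds have made, the share of its change in bond order that C9-C4 has made and the synchronicity, all at the transition state. The other bond of C9 is the one that breaks: C9-C7 stands at 56% of its change in bond order at the transition state of the methyl member, and C9-C7 stands at 61% of its change in bond order at the transition state of the hydroxy member. On the position of the saddle point, the transition state is central in both members. What remains is the energy of the product side: the reaction energy in electronic energy at B3LYP-D3/TZVP in the gas phase (between the molecules of the two sides, each as the data set optimised it on its own) for the hydroxy member, 30.4 kcal/mol, is higher than that for the methyl member, 16.5 kcal/mol.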